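In `C[c:6]1[n:8][cH:2][c:3](N)[nH:1]1>>[H]/[N:1]=[C:3](\N)[CH:2]1[N:8]=[C:6]1C`, the bond to be made is C6-C2 and the bond to be broken is N1-C6. The class of this step gathers steps that start from one molecule, drawn from two public data sets and recomputed at one level, in each of which, as here, a carbon-carbon bond forms, an aromatic carbon-nitrogen bond breaks, two aromatic carbon-nitrogen bonds become double bonds, an aromatic carbon-carbon bond becomes a single bond and an aromatic carbon-nitrogen bond becomes a single bond. The sorting looks at the changing bonds and at which of them share an atom, at nothing beyond in the molecule; the members hold up to 9 non-hydrogen atoms. The reactant is an imidazole, a five-membered aromatic ring that runs N1, C3, C2, N8, C6 and back to N1. N1 carries a hydrogen, C3 an amino group, C2 a hydrogen and C6 a methyl group, while N8 carries no substituent. C6 and C2 are the two ring carbons that flank N8, and in the reactant they are not bonded to each other. The new bond C6-C2 joins them, and N1-C6 is lost, which opens the five-membered ring. Of the other ring bonds, C3-C2 drops to a single bond and C2-N8 drops to a single bond, while N1-C3 rises to a double bond and C6-N8 rises to a double bond. The product holds a new three-membered ring of C2, N8 and C6, an azirine. C2 now bears a hydrogen and, outside the ring, C3. C3 is now an amidine carbon, with its amino group and a double bond to N1, an imine nitrogen bearing one hydrogen. Both barriers count from the minimum at the reactant end of the path, at B3LYP-D3(BJ)/def2-SVP in the gas phase, with geometries and harmonic frequencies of that level; in this class one molecule passes through the saddle point. To the electronic barrier is added the change in zero-point energy, the energy that a molecule's vibrations keep even at absolute zero. The electronic barrier of this step, 93.2 kcal/mol, becomes 89.5 kcal/mol with zero-point energy: the correction amounts to -3.7 kcal/mol. In the 51 steps counted for this class the median correction is -3.8 kcal/mol, four in five from -4.5 kcal/mol to -3.1 kcal/mol; this step's correction lies inside that range. A margin of 0.7 kcal/mol around the electronic barrier less 3.8 kcal/mol took in at least four in five of these steps: keep it for a further step. For this step the median correction gives 89.4 kcal/mol, the computed barrier 89.5 kcal/mol: a gap of 0.1 kcal/mol, inside the margin.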